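`O[CH:6]1[CH2:4][O:2][NH:3][CH2:8]1`

Five atoms carry every bond change of this step: O2, N3, C8, C6 and C4. In the reactant `O[CH:6]1[CH2:4][O:2][NH:3][CH2:8]1` they are joined in that order, and C4 is bonded back to O2. C6 also bears a hydroxyl group, which keeps its place throughout. The labelled reaction is `O[CH:6]1[CH2:4][O:2][NH:3][CH2:8]1>>O[CH:6]=[CH2:4].[O-:2][NH+:3]=[CH2:8]`. Two bonds of the reactant are given up: C6-C8 breaks and C4-O2 breaks. With both gone, the atoms fall into two fragments. C6 and C4 stay joined and leave as `O[CH:6]=[CH2:4]`, in which C6-C4 rises to a double bond. O2, N3 and C8 stay joined and leave as `[O-:2][NH+:3]=[CH2:8]`, in which C8-N3 rises to a double bond, N3 is drawn with a positive formal charge and O2 with a negative one. At the saddle point the reacting atoms form a ring of five atoms.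

The structures show which bonds change, but they carry no energy. How high does the saddle point lie above the reactant? How does the pair of fragments compare in energy with the reactant? How far do both numbers move when the same stationary points are evaluated at another level? A convention comes before any answer: unless something else is named, an energy here is an electronic energy at B3LYP-D3(BJ)/def2-SVP in the gas phase, and a barrier is counted from the minimum at the reactant end of the path.

For the climb to the saddle point the calculation gives a barrier of 42.7 kcal/mol in electronic energy above the minimum at the reactant end of the path at B3LYP-D3(BJ)/def2-SVP in the gas phase. For the whole step it gives a reaction energy of 13.5 kcal/mol in electronic energy between the minima at the two ends of the path at B3LYP-D3(BJ)/def2-SVP in the gas phase.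

The next level keeps the functional and the basis set and leaves out the correction term, as a single point on each of the optimised structures. Here the calculation gives a barrier of 43.2 kcal/mol in electronic energy above the minimum at the reactant end of the path at B3LYP/def2-SVP//B3LYP-D3(BJ)/def2-SVP in the gas phase. As for the shift, going from B3LYP-D3(BJ)/def2-SVP to B3LYP/def2-SVP//B3LYP-D3(BJ)/def2-SVP, in electronic energy in the gas phase, moves the barrier, counted from the minimum at the reactant end of the path, by 0.6 kcal/mol, which counts as about the same. The energy of the step is then found as a reaction energy of 12.2 kcal/mol in electronic energy between the minima at the two ends of the path at B3LYP/def2-SVP//B3LYP-D3(BJ)/def2-SVP in the gas phase.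

The remaining level changes both the functional and the basis set, again as single points on those structures. The calculation now gives a barrier of 52.4 kcal/mol in electronic energy above the minimum at the reactant end of the path at ωB97M-V/def2-TZVP//B3LYP-D3(BJ)/def2-SVP in the gas phase. For the step as a whole it gives a reaction energy of 23.3 kcal/mol in electronic energy between the minima at the two ends of the path at ωB97M-V/def2-TZVP//B3LYP-D3(BJ)/def2-SVP in the gas phase. Against the level of the geometries, going from B3LYP-D3(BJ)/def2-SVP to ωB97M-V/def2-TZVP//B3LYP-D3(BJ)/def2-SVP, in electronic energy in the gas phase, raises the barrier, counted from the minimum at the reactant end of the path, by 9.7 kcal/mol.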